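On seeing `FC(F)(F)Oc1cc[n:9][c:3]([N:7]=[N+:1]=[N-:8])c1>>FC(F)(F)Oc1cc[n:9]2[n:8][n:1][n:7][c:3]2c1`, the forecaster reasoned that the lone pair of the ring nitrogen N9 would attack the terminal azide nitrogen N8. The step drawn here, read from left to right, is an azide-tetrazole ring closure.

The drawn structures name the atoms involved. The azide group stands on C3, the ring carbon next to N9, and its chain runs from N7 through N1 to N8. The trifluoromethoxy group stands on the ring carbon opposite N9. The new bond is N9-N8. In the drawn product a five-membered ring shares an edge with the six-membered ring.

The forecaster argued that the azide would have to bend and twist out of its linear arrangement. It reasoned that the lone pair of N9 would also need alignment with N8. The forecaster expected the stabilisation of the new ring and the easy intramolecular geometry to keep this cost contained. The forecaster reasoned that the trifluoromethoxy group would withdraw electron density from the attacking lone pair and make N9 a poorer nucleophile. That withdrawal should push the barrier a little above that of an azidopyridine without the group. Against this, the forecaster judged that N8 would remain a reasonable electrophilic site, polarised by the cation-like central nitrogen N1. The forecaster inferred a figure for the barrier from this balance. At the saddle point N9-N8 should lie well inside the sum of the van der Waals radii and still short of a finished single bond. The azide should already be noticeably bent there. The forecaster pictured a central transition state, neither early nor strongly product-like.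

In the calculation a saddle point links the two ends of the path, with a single imaginary frequency of 278i cm-1. Along the path the bonds change in one stage. The next question is how high that saddle point stands. Unless something else is named, an energy here is a free energy (low modes after Grimme, 1 atm) at ωB97M-V/def2-TZVP on geometries from B3LYP-D3(BJ)/def2-SVP in the gas phase, and a barrier is counted from the minimum at the reactant end of the path. Starting from `[N-]=[N+]=Nc1cc(OC(F)(F)F)ccn1`, the climb comes out as a barrier of 20.6 kcal/mol in free energy (low modes after Grimme, 1 atm) above the minimum at the reactant end of the path at ωB97M-V/def2-TZVP//B3LYP-D3(BJ)/def2-SVP in the gas phase. The blind forecast of 24.0 kcal/mol for the barrier in free energy (low modes after Grimme, 1 atm) above the minimum at the reactant end of the path at ωB97M-V/def2-TZVP//B3LYP-D3(BJ)/def2-SVP in the gas phase was 3.4 kcal/mol too high. The path ends at `FC(F)(F)Oc1ccn2nnnc2c1`, with a -0.9 kcal/mol reaction energy in free energy (low modes after Grimme, 1 atm) between the minima at the two ends of the path at ωB97M-V/def2-TZVP//B3LYP-D3(BJ)/def2-SVP in the gas phase.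

Attention now turns to the geometry of the new bond. The optimised saddle point has N9-N8 at 1.97 Å at the transition state. The forecast of 1.95 Å for N9-N8 was 0.02 Å too short, which counts as a hit. The other end of the path shows N9-N8 at 1.36 Å at the product end of the path.

Electron distribution and bond orders remain. By bond order is meant the Wiberg bond order in the IAO basis, by charge the IAO charge, at B3LYP-D3(BJ)/def2-SVP. The two nitrogens that join start with -0.32 e on N9 at the reactant end of the path and -0.12 e on N8. The saddle point has -0.19 e on N9 at the transition state and -0.06 e on N8. The three changing bonds there show a bond order of 0.46 for N9-N8, a bond order of 1.19 for C3-N7 and a bond order of 2.09 for N1-N8. How far has the new bond come? N9-N8 has made 38% of its change in bond order. The blind forecast that the transition state would be central does not hold: the transition state is early.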